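In `C=[C:1](C=O)/[C:6](C)=[N:5]/O` the carbon C6 carries a methyl group, is doubly bonded to the nitrogen N5 and is singly bonded to C1. N5 bears a hydroxyl group. C1 is an alkene carbon that holds a terminal methylene group and a formyl group. In `C=[C:1](C=O)/[N+:5](O)=[C-:6]/C` the same C1, with both of its groups, sits on N5. N5 is now drawn with a positive formal charge, and C6 keeps its methyl group and is drawn with a negative one. Two bonds change: C1-N5 forms and C6-C1 breaks. No atom leaves the molecule, so the step is a shift of the alkenyl group from one end of the carbon-nitrogen double bond to the other.

What would one expect from these drawings alone? The forecaster reasoned that C1 would pass through a bridged arrangement in which it bonds partly to both C6 and N5. Because the migrating carbon must stay attached throughout, the forecaster expected both bonds to change concurrently, with neither clearly in the lead. For the same reason it expected one continuous motion with no intermediate on the way. The forecaster judged the charge-separated product to be high in energy, and it inferred that the transition state should therefore come late, close to the product in its bonding. It thought that the formyl-bearing alkenyl carbon could spread the bridging electrons somewhat, but it reasoned that a neutral nitrogen with a lone pair and a hydroxyl group would not pull the group over. On these arguments the forecaster expected a very high barrier for an unassisted shift.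

Two conventions are needed for following the path. For energies, unless something else is named, an energy here is an electronic energy at B3LYP-D3(BJ)/def2-SVP in the gas phase, and a barrier is counted from the minimum at the reactant end of the path. For the bonding, by bond order is meant the Wiberg bond order in the IAO basis, by charge the IAO charge.

The place to look is the triangle of C1, C6 and N5 at the top of the profile: at 62% of the stretch of the path in which the bonds change the electronic energy at B3LYP-D3(BJ)/def2-SVP in the gas phase is 75.2 kcal/mol above the minimum at the reactant end of the path, with C1-N5 at 1.51 Å (bond order 0.80), C6-C1 at 1.78 Å (0.45). Regarding the location of that summit, the blind forecast that the transition state would be late holds: judged by how far the bond changes have come, the transition state is late. On the sequence of the two bond changes, the forecast that the two bonds would change together along the path has the numbers leaning against it: at the summit they put the forming of C1-N5 ahead of the breaking of C6-C1, though not by enough on every measure for a firm call.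

Beyond the summit, the thing to watch is the distance between C1 and its former partner C6, together with the energy that remains once the alkenyl group has settled on nitrogen. Close to the product end, at 99% of the stretch of the path in which the bonds change the electronic energy at B3LYP-D3(BJ)/def2-SVP in the gas phase is 62.7 kcal/mol above the minimum at the reactant end of the path, with C1-N5 at 1.44 Å (bond order 0.96), C6-C1 at 2.22 Å (0.06). The blind forecast that the path would run in one stage holds: the path has a single stage.

There remains the height of the climb. The path's own profile yields a barrier of 75.2 kcal/mol in electronic energy above the minimum at the reactant end of the path at B3LYP-D3(BJ)/def2-SVP in the gas phase. A single-point energy on the same geometries gives a barrier of 74.2 kcal/mol in electronic energy above the minimum at the reactant end of the path at ωB97M-V/def2-TZVP//B3LYP-D3(BJ)/def2-SVP in the gas phase. Set against the first of these values, the blind forecast of 55.0 kcal/mol for the barrier in electronic energy above the minimum at the reactant end of the path at B3LYP-D3(BJ)/def2-SVP in the gas phase was 20.2 kcal/mol too low.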